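The trifluoroacetyl member: `O=C(C(F)(F)F)[C@:6]1(C(F)(F)F)[CH2:7][C:2](=O)[O:8]1>>O=[C:2]=[CH2:7].O=C(C(F)(F)F)[C:6](C(F)(F)F)=[O:8]`

The isobutyl member: `CC(C)C[C@:6]1(C(F)(F)F)[CH2:7][C:2](=O)[O:8]1>>CC(C)C[C:6](C(F)(F)F)=[O:8].O=[C:2]=[CH2:7]`

The two reactions shown share their class: either one, taken from left to right as drawn, is a [2+2] cycloreversion of a beta-lactone to a ketene and a carbonyl compound.

One group is changed between the two reactions: the substituent on C6 is a trifluoroacetyl group in the trifluoroacetyl member and an isobutyl group in the isobutyl member. The left-hand side of each reaction holds a single molecule, a beta-lactone with a four-membered ring of C2, C7, C6 and O8. In this ring, C2 is the carbonyl carbon, C7 is a methylene carbon, and C6 also bears a trifluoromethyl group. The right-hand side of each reaction holds two molecules. One is ketene, built from C2 and C7 with their substituents. The other contains C6 and O8 as a carbonyl group: in the trifluoroacetyl member it is a diketone with two adjacent carbonyl groups, and in the isobutyl member it is a ketone bearing a trifluoromethyl group and an isobutyl group. From left to right, C7-C6 and O8-C2 break, C7-C2 rises to a double bond, and C6-O8 rises to a double bond. On both sides of each reaction the changed group sits directly on C6, an atom whose bonds change. It is attached through its carbonyl carbon in the trifluoroacetyl member and through a methylene carbon in the isobutyl member; its remaining atoms lie further off.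

Neither the kind of energy nor the level changes: each number is an electronic reaction energy at B3LYP-D3(BJ)/def2-SVP; a difference of 1.0 kcal/mol or less is too close to call; above that, the lower reaction energy is the more negative or less positive one; right-hand side less left-hand side, taken between the separate, relaxed molecules of the two sides: that is either member's reaction energy; in the solvent model no structure is relaxed again: reactants and products stand as optimised in the gas phase. In the gas phase the reaction energy of the trifluoroacetyl member is 37.5 kcal/mol and that of the isobutyl member 32.1 kcal/mol; the isobutyl member's reaction energy is the lower of the two, by 5.4 kcal/mol. Taken in a conductor-like polarizable continuum model of toluene, the reaction energy is 37.9 kcal/mol in the trifluoroacetyl member's case and 32.2 kcal/mol in the isobutyl member's, so that the isobutyl member lies 5.7 kcal/mol lower. The isobutyl member's reaction energy less the trifluoroacetyl member's equals the energy of an exchange on paper, in which the isobutyl member's reaction runs forwards and the trifluoroacetyl member's backwards. The trifluoroacetyl member's reaction energy shifts by +0.4 kcal/mol between the gas phase and the conductor-like model of toluene; the isobutyl member's shifts by +0.1 kcal/mol; the difference between the two changes by 0.3 kcal/mol, from -5.4 kcal/mol to -5.7 kcal/mol. From 138 reactions of this class 170 pairs were formed and counted: the median sizes are 0.2 kcal/mol for the shift of a reaction energy and 0.2 kcal/mol for the change of a difference; in eight pairs out of ten the change stays at 0.5 kcal/mol or less; for the 136 pairs that can be ranked in the gas phase, the ranking in the conductor-like model of toluene is the same in 135, reversed in none and too close to call in 1; that count includes this pair. If a further pair from the class is to be judged, no correction is applied: the difference in the gas phase is taken over in the conductor-like model of toluene, and eight times out of ten that misses by 0.5 kcal/mol or less; in 135 of the 136 ranked pairs the lower member stays the same; for a single reaction energy the median shift, 0.2 kcal/mol, is not above the 0.2 kcal/mol by which a difference changes; agreement between the two settings is counted; the accuracy of the continuum model is a separate matter. For this pair the rule is off by 0.3 kcal/mol, a miss within the 0.5 kcal/mol that covers eight pairs in ten; and the isobutyl member keeps the lower reaction energy from the gas phase to the conductor-like model of toluene.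

How often such an estimate holds was counted on some computed cases of the class; for further cases it may hold less often.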